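`CC[C:8](C(=O)OC)=[N+:3]=[N-:5].C[C:6]#[C:4]Br`

I start with the ring. Five atoms take part: C8, N3, N5, C6 and C4. Three of them come from the diazo compound `CC[C:8](C(=O)OC)=[N+:3]=[N-:5]`, where C8 carries an ethyl group and a methyl ester group and is joined to N3, which is joined to the terminal N5. N3 is drawn with a positive formal charge, N5 with a negative one. The other two atoms come from the alkyne `C[C:6]#[C:4]Br`. C4 bears the bromine. C6 bears a methyl group.

Now the product, `CC[C@@:8]1(C(=O)OC)[N:3]=[N:5][C:6](C)=[C:4]1Br`. I walk round it. C8 is bonded to N3, N3 to N5, N5 to C6, C6 to C4, and C4 back to C8. So two bonds are new. C8-C4 forms. N5-C6 forms. The rest is bookkeeping inside the partners. C8-N3 drops to a single bond. C4-C6 is a triple bond in the alkyne and a double bond in the drawn product. The formal charges on N3 and N5 are gone in the product, and C8 now has four different neighbours.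

I write down what is open. How high is the climb? Where on the path does the top lie? How long are C8-C4 and N5-C6 there, and how much bond do they hold? Does the path run through in one go, or does it pause somewhere?

Two conventions before any number. For the bonds, by bond order is meant the Wiberg bond order in the IAO basis. For the energies, barriers are counted from the complex of the two partners; unless something else is named they are given in electronic energy, in the gas phase, at B3LYP-D3(BJ)/def2-SVP.

I take the shape of the path as my opening item. In the calculation, the path has a single stage. That settles the pause. There is one top to find.

I go to that top and look at the two gaps across the ring. The computed path says that at 32% of the stretch of the path in which the bonds change the electronic energy at B3LYP-D3(BJ)/def2-SVP in the gas phase is 20.7 kcal/mol above the complex of the two partners, with C8-C4 at 2.29 Å (bond order 0.27), N5-C6 at 2.28 Å (0.26). This point is the saddle point itself: the transition state comes at 32% of the stretch of the path in which the bonds change. On its position, judged by how far the bond changes have come, the transition state is early.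

Next the height as a barrier. The geometry's own method yields a barrier in electronic energy above the complex of the two partners at B3LYP-D3(BJ)/def2-SVP in the gas phase that comes to 20.7 kcal/mol. A single-point energy on the same geometries yields a barrier in electronic energy above the complex of the two partners at ωB97M-V/def2-TZVP//B3LYP-D3(BJ)/def2-SVP in the gas phase that comes to 22.6 kcal/mol.

One thing remains. I move to the product end of the stretch. I want to see what the two gaps have become there, and where the energy stands against the starting complex. Close to the finished ring, at 97% of the stretch of the path in which the bonds change the electronic energy at B3LYP-D3(BJ)/def2-SVP in the gas phase is 30.6 kcal/mol below the complex of the two partners, with C8-C4 at 1.59 Å (bond order 0.94), N5-C6 at 1.54 Å (0.98).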